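Let me begin at the reactant end, with the bonds as the left side draws them. The step is `C[C@@H:4]1[C:5](=O)[CH:2]=[C:8]1C1CCCC1>>C/[CH:4]=[C:8](\C1CCCC1)[CH:2]=[C:5]=O`. I read the left side atom by atom. There is one four-membered ring, and its atoms are C4, C5, C2 and C8. C4 carries the methyl group and one hydrogen. C5 carries the oxygen as a carbonyl group. C2 carries one hydrogen and is double-bonded to C8. C8 carries the cyclopentyl group. The left side draws C4 as a stereocentre.

Now the right side. The four-membered ring is gone. C4 still carries the methyl group and is double-bonded to C8. C8 still carries the cyclopentyl group and is joined to C2. C2 is double-bonded to C5, and C5 keeps its oxygen. Counting neighbours helps me here. On the left C5 has three, namely C4, C2 and the oxygen. On the right it has two, C2 and the oxygen.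

That gives me my list from the drawing. One bond breaks: C5-C4. C5-C2 rises to a double bond. C8-C4 rises to a double bond. C2-C8 drops to a single bond. Neither the methyl group nor the cyclopentyl group holds a bond on that list.

The step drawn here, read from left to right, is an electrocyclic ring opening of a cyclobutenone to a vinylketene.

The drawing gives me bonds and nothing on energy. For that I turn to the calculation. The level here is B3LYP-D3(BJ)/def2-SVP in the gas phase and the kind of energy electronic energy, save where another is named; a barrier is measured from the minimum at the reactant end of the path. Bond orders are Wiberg bond orders in the IAO basis. Along the path the bonds change in one stage.

I look at C5-C4. 23% into the stretch of the path in which the bonds change, the electronic energy at B3LYP-D3(BJ)/def2-SVP in the gas phase stands at 17.1 kcal/mol above the minimum at the reactant end of the path; C5-C4 is 1.80 Å long (bond order 0.76).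

Where does the transition state lie? 52% of the stretch of the path in which the bonds change lies before the transition state.

What are the length and the order of C5-C4 at that point? 52% into the stretch of the path in which the bonds change, the electronic energy at B3LYP-D3(BJ)/def2-SVP in the gas phase stands at 25.4 kcal/mol above the minimum at the reactant end of the path; C5-C4 is 2.09 Å long (bond order 0.44).

How high is the barrier? The climb comes out as a barrier above the minimum at the reactant end of the path, in electronic energy at B3LYP-D3(BJ)/def2-SVP in the gas phase that comes to 25.4 kcal/mol. Beside it stands a barrier above the minimum at the reactant end of the path, in electronic energy at ωB97M-V/def2-TZVP//B3LYP-D3(BJ)/def2-SVP in the gas phase that comes to 28.5 kcal/mol.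

What share of its change in order has the breaking bond reached at the transition state? At the transition state the breaking bond stands at 55% of its change in bond order; under 40% counts as early and over 60% as late, so it is central; the per cent of the stretch measures something else, the place on the way.

Where does C5-C4 reach the middle of its change? C5-C4 reaches half of its change at 49% of the stretch of the path in which the bonds change.

I read C5-C4 once more. 95% into the stretch of the path in which the bonds change, the electronic energy at B3LYP-D3(BJ)/def2-SVP in the gas phase stands at 14.3 kcal/mol above the minimum at the reactant end of the path; C5-C4 is 2.48 Å long (bond order 0.10). The point at 95% of that stretch is not the path's end: its energy stands 13.5 kcal/mol above the minimum at the product end of the path. The calculation puts the step at a reaction energy of 0.8 kcal/mol between the minima at the two ends of the path, in electronic energy at B3LYP-D3(BJ)/def2-SVP in the gas phase.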